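Let us put the whole reaction on the board: `C/[N+:7]([O-:1])=[CH:8]/c1ccccc1F.C/[CH:3]=[CH:4]/C=O>>C[N:7]1[O:1][C@@H:4](C=O)[C@H:3](C)[C@@H:8]1c1ccccc1F`. On the left, C8 carries the fluorinated phenyl ring and a hydrogen, and a double bond joins it to N7. N7 bears a methyl group and O1, which holds the negative formal charge. In the partner, C3 carries a methyl group, C4 carries the formyl group, and a double bond joins the two. On the right, C8-C3 forms and O1-C4 forms, while C8-N7 and C3-C4 each drop to a single bond. O1, N7, C8, C3 and C4 now make up a five-membered ring. As drawn, from left to right, this step is a 1,3-dipolar cycloaddition of a nitrone to an alkene. The saddle point on this path is endo, with the formyl group's C=O s-cis to the C3-C4 double bond.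

Which number do we write beside the arrow? How high is the barrier in bare electronic energy, how far does it move from one kind of energy to the next, and what do other levels make of the same geometries?

The setting, unless another is named: electronic energy, ωB97M-V/def2-TZVP//B3LYP-D3(BJ)/def2-SVP, the gas phase, with a barrier measured from the separated molecules. The calculation puts the climb at a barrier of 14.6 kcal/mol at ωB97M-V/def2-TZVP//B3LYP-D3(BJ)/def2-SVP in the gas phase, in electronic energy, above the separated molecules.

Now we walk from one kind of energy to the next. The zero-point correction brings us to a barrier of 16.3 kcal/mol at ωB97M-V/def2-TZVP//B3LYP-D3(BJ)/def2-SVP in the gas phase, in electronic energy with zero-point energy, above the separated molecules. Next on the board goes a barrier of 15.6 kcal/mol at ωB97M-V/def2-TZVP//B3LYP-D3(BJ)/def2-SVP in the gas phase, in enthalpy, above the separated molecules. Free energy enters as a barrier of 29.9 kcal/mol at ωB97M-V/def2-TZVP//B3LYP-D3(BJ)/def2-SVP in the gas phase, in free energy (harmonic, 1 atm), above the separated molecules. The low modes, treated differently, give a barrier of 30.5 kcal/mol at ωB97M-V/def2-TZVP//B3LYP-D3(BJ)/def2-SVP in the gas phase, in free energy (low modes after Grimme, 1 atm), above the separated molecules.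

The standard state is the reference concentration or pressure at which each species is counted when its free energy is quoted, and for dissolved molecules that reference is a fixed molarity. Changing the standard state, we write a barrier of 28.0 kcal/mol at ωB97M-V/def2-TZVP//B3LYP-D3(BJ)/def2-SVP in the gas phase, in free energy (harmonic, 1 M), above the separated molecules. With both changes in place, the saddle point stands at a barrier of 28.6 kcal/mol at ωB97M-V/def2-TZVP//B3LYP-D3(BJ)/def2-SVP in the gas phase, in free energy (low modes after Grimme, 1 M), above the separated molecules.

Now we hold the geometries still and change the level. The barrier in electronic energy above the separated molecules in the gas phase, always with the saddle point and the minima on both sides as optimised at B3LYP-D3(BJ)/def2-SVP, comes to 8.4 kcal/mol at B3LYP-D3(BJ)/def2-SVP, 19.7 kcal/mol at B3LYP/6-31G(d), 13.5 kcal/mol at M06-2X/6-311+G(d,p), 9.7 kcal/mol at M06-2X/6-31G(d) and 14.6 kcal/mol at ωB97M-V/def2-TZVP. We go along the row one entry at a time. Set against B3LYP-D3(BJ)/def2-SVP, B3LYP/6-31G(d)//B3LYP-D3(BJ)/def2-SVP raises the barrier, counted from the separated molecules, by 11.3 kcal/mol; both barriers are in electronic energy in the gas phase. Next along the row, set against B3LYP-D3(BJ)/def2-SVP, M06-2X/6-311+G(d,p)//B3LYP-D3(BJ)/def2-SVP raises the barrier, counted from the separated molecules, by 5.1 kcal/mol; both barriers are in electronic energy in the gas phase. Then, set against B3LYP-D3(BJ)/def2-SVP, M06-2X/6-31G(d)//B3LYP-D3(BJ)/def2-SVP raises the barrier, counted from the separated molecules, by 1.3 kcal/mol; both barriers are in electronic energy in the gas phase.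

Where does the step lead? The step ends with a reaction energy of -7.3 kcal/mol at B3LYP-D3(BJ)/def2-SVP in the gas phase, in electronic energy, between the minima at the two ends of the path. The same path shows a reaction energy of -17.6 kcal/mol at ωB97M-V/def2-TZVP//B3LYP-D3(BJ)/def2-SVP in the gas phase, in electronic energy, between the minima at the two ends of the path.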